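Which bonds change in the step `C[C:7]([CH3:2])=[C:9](C)[N-:1][N+:3]#[C:5]c1ccc(C#N)cc1>>C[C:7](=[CH2:2])/[C:9](C)=[N:1]\[N:3]=[CH:5]\c1ccc(C#N)cc1`, and how is its reaction energy corrected? In the reactant `C[C:7]([CH3:2])=[C:9](C)[N-:1][N+:3]#[C:5]c1ccc(C#N)cc1`, C5, the nitrile carbon, carries a para-cyanophenyl ring and holds no hydrogen. N3 bears a formal positive charge and N1 a formal negative charge. C9 carries a methyl group, and C7 carries a further methyl group beside C2, the methyl carbon that holds H2. The step drawn here, read from left to right, is a [1,6] shift of hydrogen from a methyl group, cis to the dipole on the far carbon of the vinyl group, to the nitrile carbon of an N-vinyl nitrile imine, giving an azine. This shift is one of two rival steps of this nitrile imine, and this calculation does not show it to beat the other, ring closure to a 4H-pyrazole. One bond forms, H2-C5, and one breaks, H2-C2. C2 and C5 stand at the two ends of the chain C2, C7, C9, N1, N3, C5, which is six atoms long. Both ends of that chain are carbon atoms, so the hydrogen passes from carbon to carbon. C2 starts as a methyl carbon with three hydrogens and becomes a methylene end with two. C5 holds the former H2 as its one hydrogen in the product. C2-C7 rises to a double bond, and C7-C9 drops to a single bond. C9-N1 rises to a double bond. N3-C5 is drawn as a triple bond in the reactant and as a double bond in the product. The product `[CH2:2]=[C:7](C)/[C:9](C)=[N:1]\[N:3]=[CH:5]\c1ccc(C#N)cc1` carries no formal charge. It is an azine whose C9 end bears an isopropenyl group, made up of C7, the methylene carbon C2 and the remaining methyl group. Throughout this class one molecule becomes another; everything here is at B3LYP-D3(BJ)/def2-SVP in the gas phase, the geometries and harmonic frequencies too; for both reaction energies the reactant side's energy is taken off the product side's: a difference between the reactant and the product, each at its lowest located minimum. This step has an electronic reaction energy of -21.0 kcal/mol; with zero-point energy it stands at -20.1 kcal/mol: a correction of +0.9 kcal/mol. With the count of molecules unchanged no vibration is won from free motion or lost to it; each vibration holds zero-point energy even at absolute zero, and the correction comes from how stiff the vibrations are on either side. Over 17,607 computed steps of every class in which one molecule becomes another (up to 26 non-hydrogen atoms), the corrections centre on a median of 0.0 kcal/mol, with four in five between -0.9 kcal/mol and +1.9 kcal/mol; so the rule by the count of molecules reads, for a step of no known class: its electronic reaction energy unchanged, with 1.9 kcal/mol as the margin. Within the class, over 99 counted steps, the correction has its median at +0.7 kcal/mol; +0.3 kcal/mol to +1.0 kcal/mol holds four of five; this step lies inside that range. The reaction energy with zero-point energy of a further step of this class is estimated as its electronic reaction energy plus 0.7 kcal/mol, the margin being 0.4 kcal/mol, and at least four in five of the counted corrections lie that near the median; it is the correction's spread that the margin measures: how accurate the reaction energy is at this level is another matter; the class's margin, 0.4 kcal/mol, is more than half of its median correction's 0.7 kcal/mol: the class's rule tells the sign of the correction rather than its size. This step by the count of molecules: -21.0 kcal/mol unchanged, against -20.1 kcal/mol from the calculation, a gap of 0.9 kcal/mol, inside the count's margin of 1.9 kcal/mol. The class's rule, worked likewise: -21.0 kcal/mol plus 0.7 kcal/mol gives -20.3 kcal/mol, and that lies 0.2 kcal/mol from the computed -20.1 kcal/mol, inside the class's margin of 0.4 kcal/mol; here the class's rule comes nearer. B3LYP-D3(BJ)/def2-SVP puts this step's electronic reaction energy too high: on the same geometries ωB97M-V/def2-TZVP gives -30.0 kcal/mol.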